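`COC(=O)C[N+:2](=[CH2:9])[O-:5].NC(=O)[CH:7]=[CH2:3]>>COC(=O)C[N:2]1[CH2:9][CH2:3][C@H:7](C(N)=O)[O:5]1`

`CC[N+:2](=[CH2:9])[O-:5].NC(=O)[CH:7]=[CH2:3]>>CC[N:2]1[CH2:9][CH2:3][C@@H:7](C(N)=O)[O:5]1`

One class holds both reactions shown: taken from left to right as drawn, either one is a 1,3-dipolar cycloaddition of a nitrone to an alkene.

Both reactions use the same alkene, with its carbamoyl group on C7 and a bare methylene end at C3, and the same three-atom nitrone unit: C9 double-bonded to N2, and N2 bonded to O5. On the left-hand side of the (methoxycarbonyl)methyl member and of the ethyl member stand two separate molecules, the nitrone and the alkene, with a formal plus charge on N2 and a formal minus charge on O5. On the right-hand side of each stands one neutral molecule holding a five-membered ring of N2, C9, C3, C7 and O5. The new bonds on the right are C9-C3 and O5-C7. C9-N2 drops to a single bond, and so does C3-C7; those two double bonds are gone. The one group that is changed is the substituent on N2: (methoxycarbonyl)methyl in one member, ethyl in the other. On both sides it sits directly on N2, an atom with a bond that changes. In the (methoxycarbonyl)methyl member the ester group stands further off, joined to N2 through a methylene carbon; in the ethyl member a methyl group stands at that place.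

The structures of reactants and products were optimised once, in the gas phase, and both media use them; what is compared throughout is the electronic reaction energy at B3LYP-D3(BJ)/def2-SVP; right-hand side less left-hand side, taken between the separate, relaxed molecules of the two sides: that is either member's reaction energy; reaction energies are ranked with their signs, the more negative being the lower, and not ranked at 1.0 kcal/mol or less apart.

In the gas phase the reaction energy of the (methoxycarbonyl)methyl member is -38.9 kcal/mol and that of the ethyl member -34.3 kcal/mol; the difference comes to 4.6 kcal/mol, and the lower value belongs to the (methoxycarbonyl)methyl member.

The reaction energies in a conductor-like polarizable continuum model of toluene are -35.5 kcal/mol (the (methoxycarbonyl)methyl member) and -31.3 kcal/mol (the ethyl member): a difference of 4.2 kcal/mol, and the (methoxycarbonyl)methyl member lies lower.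

The difference, the ethyl member's reaction energy less the (methoxycarbonyl)methyl member's, is itself a reaction energy: that of a formal exchange, the ethyl member's reaction run forwards and the (methoxycarbonyl)methyl member's run backwards.

Between the gas phase and the conductor-like model of toluene the shifts in reaction energy are +3.4 kcal/mol for the (methoxycarbonyl)methyl member, +3.0 kcal/mol for the ethyl member; that takes the difference from +4.6 kcal/mol to +4.2 kcal/mol: a change of 0.4 kcal/mol.

The count for this class covers 286 pairs built from 353 reactions: signs aside, the median is 2.1 kcal/mol for a reaction energy's shift and 0.4 kcal/mol for a difference's change, and 0.7 kcal/mol bounds the change in eight pairs out of ten; ranking is possible in the gas phase for 195 pairs: in the conductor-like model of toluene the ranking comes out the same in 176, opposite in none, too close to call in 19; that count includes this pair.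

For a pair of the class that was not counted, carry the difference in the gas phase over unchanged; eight times out of ten the difference in the conductor-like model of toluene lies within 0.7 kcal/mol of that; in 176 of the 195 ranked pairs the lower member stays the same; single reaction energies are shifted at least twice as much, 2.1 kcal/mol against 0.4 kcal/mol in the median; whether the continuum model is right in itself, these counts do not say.

Carried over unchanged, this pair's difference would be off by 0.4 kcal/mol, within the 0.7 kcal/mol allowed; the ranking is the same both times: the (methoxycarbonyl)methyl member lies lower in the gas phase and in the conductor-like model of toluene.

How often such an estimate holds was counted on some computed cases of the class; for further cases it may hold less often.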